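I begin with the ring in which the bonds change. The step as drawn: `C[N-:4][N+:8]#[C:3]C1CCCC1.C[N:6]=[CH2:5]>>C[N:4]1[N:8]=[C:3](C2CCCC2)[N:6](C)[CH2:5]1`. At the saddle point the reacting atoms form a ring of five atoms: N4, N8, C3, N6 and C5. As drawn, from left to right, this step is a 1,3-dipolar cycloaddition of a nitrile imine to an imine.

I read the left side. One partner has a methyl group on N4, and N4 carries the negative charge. N8 carries the positive charge and is triply bonded to C3. C3 bears the cyclopentyl group. The other partner has a methyl group on N6, and N6 is double-bonded to the methylene carbon C5.

Now the right side. C3 is joined to N6. N4 is joined to C5. Two bonds form, then: C3-N6 and N4-C5. The new bond N4-C5 closes the ring. N6-C5 drops to a single bond. C3-N8 is drawn triple on the left and double on the right. The product is a five-membered ring, with the cyclopentyl group on C3 and methyl groups on N4 and N6.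

Now the geometry. The saddle point and the minima on both sides were optimised at B3LYP-D3(BJ)/def2-SVP, in the gas phase. Every other level is a single point on those geometries. That leaves me with open questions. How high is the barrier at each level? What does each change of level do to it? What does the dispersion term do? What does the reaction energy come to?

One convention comes now, and I keep to it: unless something else is named, barriers are counted from the complex of the two partners and given in electronic energy, in the gas phase, at B3LYP-D3(BJ)/def2-SVP.

I take the shifts ahead of the barriers, and I go level by level. I start with the smaller of the two changes of name to write down. Going from B3LYP-D3(BJ)/def2-SVP to B3LYP/6-31G(d)//B3LYP-D3(BJ)/def2-SVP, in electronic energy in the gas phase, raises the barrier, counted from the complex of the two partners, by 3.1 kcal/mol. Next I ask about the dispersion term. At B3LYP-D3(BJ)/def2-SVP, in electronic energy, the D3(BJ) dispersion term lowers the barrier, counted from the complex of the two partners, by 4.4 kcal/mol. I keep that term and change the basis set. Going from B3LYP-D3(BJ)/def2-SVP to B3LYP-D3(BJ)/6-31G(d)//B3LYP-D3(BJ)/def2-SVP, in electronic energy in the gas phase, lowers the barrier, counted from the complex of the two partners, by 1.3 kcal/mol. One more basis set remains. Going from B3LYP-D3(BJ)/def2-SVP to B3LYP-D3(BJ)/def2-TZVP//B3LYP-D3(BJ)/def2-SVP, in electronic energy in the gas phase, moves the barrier, counted from the complex of the two partners, by 0.1 kcal/mol: the two values count as about the same.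

Now the barriers themselves, in the same order. My reference is a barrier of 9.4 kcal/mol at B3LYP-D3(BJ)/def2-SVP in the gas phase, in electronic energy, above the complex of the two partners. Then I note a barrier of 12.5 kcal/mol at B3LYP/6-31G(d)//B3LYP-D3(BJ)/def2-SVP in the gas phase, in electronic energy, above the complex of the two partners. Next comes a barrier of 13.8 kcal/mol at B3LYP/def2-SVP//B3LYP-D3(BJ)/def2-SVP in the gas phase, in electronic energy, above the complex of the two partners. I write down a barrier of 8.1 kcal/mol at B3LYP-D3(BJ)/6-31G(d)//B3LYP-D3(BJ)/def2-SVP in the gas phase, in electronic energy, above the complex of the two partners. I close this series with a barrier of 9.5 kcal/mol at B3LYP-D3(BJ)/def2-TZVP//B3LYP-D3(BJ)/def2-SVP in the gas phase, in electronic energy, above the complex of the two partners.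

One question is still open: what does the reaction energy come to at these levels? I keep the same order. I start with a reaction energy of -57.5 kcal/mol at B3LYP-D3(BJ)/def2-SVP in the gas phase, in electronic energy, between the minima at the two ends of the path. Then comes a reaction energy of -52.1 kcal/mol at B3LYP/6-31G(d)//B3LYP-D3(BJ)/def2-SVP in the gas phase, in electronic energy, between the minima at the two ends of the path. I write next a reaction energy of -52.9 kcal/mol at B3LYP/def2-SVP//B3LYP-D3(BJ)/def2-SVP in the gas phase, in electronic energy, between the minima at the two ends of the path. The series goes on with a reaction energy of -56.6 kcal/mol at B3LYP-D3(BJ)/6-31G(d)//B3LYP-D3(BJ)/def2-SVP in the gas phase, in electronic energy, between the minima at the two ends of the path. I end on a reaction energy of -52.2 kcal/mol at B3LYP-D3(BJ)/def2-TZVP//B3LYP-D3(BJ)/def2-SVP in the gas phase, in electronic energy, between the minima at the two ends of the path. Outside that comparison, ωB97M-V/def2-TZVP, which benchmarks usually find more accurate, gives this step a reaction energy of -64.2 kcal/mol on the same geometries.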